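The bonds to be made and broken are read by their atom labels from the reaction as drawn, `FC(F)(F)[C:3]1=[C:5](c2ccccc2)[CH2:6][N:2]=[N:9][CH2:4]1>>FC(F)(F)[C:3]([C:5](c1ccccc1)=[CH2:6])=[CH2:4].[N:2]#[N:9]`. The step drawn here, read from left to right, is a retro-Diels-Alder loss of dinitrogen from a 3,6-dihydropyridazine to a diene.

Two bonds have to be broken, C6-N2 and C4-N9. The other four bonds that change, C6-C5, C3-C4, N9-N2 and C5-C3, each join atoms already bonded in the reactant, and no new pair of atoms is joined. The reactant holds one six-membered ring that runs C3, C5, C6, N2, N9, C4 and back to C3. Its two drawn double bonds in that ring are C5-C3 and N9-N2, and the other four ring bonds are single. C3 carries a trifluoromethyl group and C5 carries a phenyl group, and neither of these carbons bears a hydrogen. C6 and C4 are methylene carbons with two hydrogens each. C6 is bonded to the phenyl-bearing C5, whereas C4 is bonded to the trifluoromethyl-bearing C3, so the two bonds to be broken differ in their carbon neighbours. N2 and N9 carry no substituent: each is bonded to one ring carbon and to the other nitrogen.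

C6-N2 breaks and C4-N9 breaks, and the ring opens. C6-C5 rises to a double bond, C3-C4 rises to a double bond, C5-C3 drops to a single bond, and N9-N2 rises to a triple bond in free dinitrogen. C6 and C4 are now the methylene ends of an open-chain diene, with the phenyl group on C5 and the trifluoromethyl group on C3.

Electronic energies in the gas phase, barriers from the reactant at its lowest located minimum; both levels on geometries from B3LYP-D3(BJ)/def2-SVP. -0.2 kcal/mol: by so much this step's barrier moves from B3LYP/def2-SVP, 11.1 kcal/mol, to B3LYP-D3(BJ)/def2-SVP, 10.9 kcal/mol. For that change the class's median is -0.2 kcal/mol over 326 steps computed alike; eight of ten lie between -0.8 kcal/mol and +0.4 kcal/mol; this step lies inside that span. The class's median move, -0.2 kcal/mol, is small: what counts on a next step of this class computed alike is the allowance: the barrier at B3LYP/def2-SVP with the median added came within 0.6 kcal/mol of the barrier at B3LYP-D3(BJ)/def2-SVP in eight of ten or more of these steps. Tried on this step: 10.9 kcal/mol expected, 10.9 kcal/mol found at B3LYP-D3(BJ)/def2-SVP: off by 0.0 kcal/mol, inside the allowance.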